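Student: How high does the barrier come out when acetic acid adds across the cyano group like this, and how near would a guess from the drawings alone have landed?

Begin with what the forecaster could see, and what not. It had the drawn structures, the list of bonds that change, the level of theory and the medium. It had no number of the calculation. The whole step reads `C[C:4](=O)[OH:3].C=N[C:6]#[N:1]>>C=N/[C:6](=[N:1]/[C:4](C)=O)[OH:3]`. Two molecules meet, and partner A is `C[C:4](=O)[OH:3]`, which bears O3 and C4, and partner B is `C=N[C:6]#[N:1]`, which bears N1 and C6. From the drawings, C4-N1 forms, O3-C6 forms and C4-O3 breaks. The hydrogen stays on O3 throughout, and the acetyl group ends up on N1. The four labelled atoms close a ring of four at the saddle point.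

Now the reasoning. The forecaster judged a ring of four to be an awkward array for a cyano group. It thought that C4 would be a reluctant target for attack, because the methyl group and the lone pair of the hydroxyl oxygen should both feed density into it. The forecaster reasoned that N1 would be a weak nucleophile, and it thought that the imine nitrogen next to C6 would weaken it further. It expected the same imine nitrogen to help O3 bond to C6. The forecaster concluded that the climb would still be a costly one, since a lone pair would have to push into a carbonyl carbon while a carbon-oxygen bond gives way. On geometry, the forecaster pictured N1 building its contact to C4 before O3 would be free to swing across. It expected the breaking bond to be stretched to a middling degree and the new bond from O3 to C6 to be still long. The forecaster assumed that making and breaking would each stand near their midpoint and that the step would release only a small amount of energy, so it expected a central transition state.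

Then the calculation, starting with geometry. The optimised saddle point has a single imaginary frequency of 613i cm-1. In it the breaking bond stands as C4-O3 at 1.77 Å at the transition state, against C4-O3 at 1.36 Å at the reactant end of the path. The blind forecast of 1.78 Å for C4-O3 at the transition state came out 0.01 Å too long, which counts as a hit. The bond from the hydroxyl oxygen to the cyano carbon appears as O3-C6 at 1.88 Å, on its way to O3-C6 at 1.30 Å at the product end of the path. For this length, the blind forecast of 1.95 Å for O3-C6 at the transition state came out 0.07 Å too long, which counts as a hit. The third bond of the ring shows C4-N1 at 1.82 Å.

How far has each bond come? A word on definitions: the bond orders are of Wiberg's kind, in the IAO basis and the charges are IAO charges, at B3LYP-D3(BJ)/def2-SVP. By that count, C4-O3 has made 55% of its change in bond order at the transition state, and C4-N1 has made 39% of its change in bond order. For the remaining bond, O3-C6 has made 29% of its change in bond order. In the calculation, on average the three forming and breaking bonds stand at 41% of their change in bond order. On the position of the saddle point along the path, the blind forecast that the transition state would be central holds: the transition state is central.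

Now to the energies, and their convention comes with them: the level is M06-2X/def2-TZVP//B3LYP-D3(BJ)/def2-SVP in the gas phase and the energies are given in electronic energy, unless something else is named; a barrier is counted from the separated molecules. The cost can be split between the two molecules. Bending the acid into its saddle-point form takes an electronic distortion energy of partner A of 46.4 kcal/mol at B3LYP-D3(BJ)/def2-SVP in the gas phase. For the other molecule the calculation finds an electronic distortion energy of partner B of 9.0 kcal/mol at B3LYP-D3(BJ)/def2-SVP in the gas phase. Set against these is an electronic interaction energy of -8.3 kcal/mol between the two distorted partners at the transition state at B3LYP-D3(BJ)/def2-SVP in the gas phase. At the level of the geometry the saddle point lies at a barrier of 47.0 kcal/mol in electronic energy above the separated molecules at B3LYP-D3(BJ)/def2-SVP in the gas phase. The single-point energy on that geometry gives a barrier of 54.1 kcal/mol in electronic energy above the separated molecules at M06-2X/def2-TZVP//B3LYP-D3(BJ)/def2-SVP in the gas phase. As to your question about the height, the blind forecast of 38.0 kcal/mol for the barrier in electronic energy above the separated molecules at M06-2X/def2-TZVP//B3LYP-D3(BJ)/def2-SVP in the gas phase came out 16.1 kcal/mol too low.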